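`CCO[C:6](=[CH2:7])[CH2:5][O:4][C:8](C(F)(F)F)=[NH:2]`

An ethoxy group sits on C6 and a trifluoromethyl group sits on C8 in this step: `CCO[C:6](=[CH2:7])[CH2:5][O:4][C:8](C(F)(F)F)=[NH:2]>>CCO[C:6]([CH2:7][NH:2][C:8](C(F)(F)F)=[O:4])=[CH2:5]`. C6 is bonded to C5 and C7, and C8 carries both N2 and O4. N2-C7 forms and O4-C5 breaks. C8-O4 rises to a double bond and N2-C8 drops to a single bond, while C5-C6 rises to a double bond and C6-C7 drops to a single bond. The reacting atoms form a ring of six atoms, in a chair.

As drawn, from left to right, this step is a [3,3]-sigmatropic rearrangement of an allylic imidate to an amide (the Overman type).

The forecaster reasoned that an amide carbonyl would be much more stable than an imidate. It thought the carbon-oxygen double bond gained should be worth more than the carbon-nitrogen double bond lost. It thought the trifluoromethyl group would stabilise the amide further through its inductive pull on the nitrogen lone pair. It judged the shifted alkene and the ethoxy group roughly neutral. It concluded that the step should be strongly downhill.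

For the barrier, the forecaster reasoned that the ethoxy group on C6 would be the decisive substituent. It expected this donor to stabilise partial positive character at C6 while O4-C5 loosens, a mistaken premise, since any such charge falls on the ends of the allyl unit, C5 and C7, and not on its middle carbon. It thought the trifluoromethyl group should weaken the nitrogen as a donor and make the oxygen a better leaving group. It expected the ethoxy group to bring the barrier down.

Now the climb itself. Here the level is ωB97M-V/def2-TZVP//B3LYP-D3(BJ)/def2-SVP in the gas phase, energies are told in electronic energy and a barrier is measured from the reactant at its lowest located minimum, save where something else is named. The saddle point stands at a barrier of 42.7 kcal/mol at ωB97M-V/def2-TZVP//B3LYP-D3(BJ)/def2-SVP in the gas phase, in electronic energy, above the reactant at its lowest located minimum. The blind forecast of 27.0 kcal/mol for the barrier in electronic energy above the reactant at its lowest located minimum at ωB97M-V/def2-TZVP//B3LYP-D3(BJ)/def2-SVP in the gas phase came out 15.7 kcal/mol too low.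

Next, the kinds of energy. Zero-point energy brings the count to a barrier of 41.5 kcal/mol at ωB97M-V/def2-TZVP//B3LYP-D3(BJ)/def2-SVP in the gas phase, in electronic energy with zero-point energy, above the reactant at its lowest located minimum. Enthalpy gives a barrier of 40.9 kcal/mol at ωB97M-V/def2-TZVP//B3LYP-D3(BJ)/def2-SVP in the gas phase, in enthalpy, above the reactant at its lowest located minimum. The harmonic free energy gives a barrier of 43.3 kcal/mol at ωB97M-V/def2-TZVP//B3LYP-D3(BJ)/def2-SVP in the gas phase, in free energy (harmonic, 1 atm), above the reactant at its lowest located minimum.

The treatment of low modes after Grimme places each vibration's entropy between that of a harmonic oscillator and that of a free rotor, the softer the vibration the closer to the rotor, while zero-point energy and enthalpy stay harmonic. With this treatment the climb is a barrier of 42.6 kcal/mol at ωB97M-V/def2-TZVP//B3LYP-D3(BJ)/def2-SVP in the gas phase, in free energy (low modes after Grimme, 1 atm), above the reactant at its lowest located minimum. Going from electronic energy to free energy (low modes after Grimme, 1 atm) at B3LYP-D3(BJ)/def2-SVP in the gas phase moves the barrier, counted from the reactant at its lowest located minimum, by 0.1 kcal/mol: the two values count as about the same.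

Then the standard state. Switching it in the harmonic treatment yields a barrier of 43.3 kcal/mol at ωB97M-V/def2-TZVP//B3LYP-D3(BJ)/def2-SVP in the gas phase, in free energy (harmonic, 1 M), above the reactant at its lowest located minimum. Switching it with low modes after Grimme yields a barrier of 42.6 kcal/mol at ωB97M-V/def2-TZVP//B3LYP-D3(BJ)/def2-SVP in the gas phase, in free energy (low modes after Grimme, 1 M), above the reactant at its lowest located minimum.

What about the starting point? All of these count from the reactant at its lowest located minimum. The minimum at the reactant end of the path is a starting point of its own, and from there the saddle point stands at a barrier of 33.1 kcal/mol at ωB97M-V/def2-TZVP//B3LYP-D3(BJ)/def2-SVP in the gas phase, in electronic energy, above the minimum at the reactant end of the path.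

Last, where the step leads. The step delivers a reaction energy of -18.0 kcal/mol at ωB97M-V/def2-TZVP//B3LYP-D3(BJ)/def2-SVP in the gas phase, in electronic energy, between the reactant and the product, each at its lowest located minimum. The blind forecast of -21.0 kcal/mol for the reaction energy in electronic energy between the reactant and the product, each at its lowest located minimum at ωB97M-V/def2-TZVP//B3LYP-D3(BJ)/def2-SVP in the gas phase came out 3.0 kcal/mol too low. The path gives a reaction energy of -22.2 kcal/mol at ωB97M-V/def2-TZVP//B3LYP-D3(BJ)/def2-SVP in the gas phase, in electronic energy, between the minima at the two ends of the path. The same path shows a reaction energy of -24.1 kcal/mol at B3LYP-D3(BJ)/def2-SVP in the gas phase, in electronic energy, between the minima at the two ends of the path.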